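I start at the reactant end of the path, where every bond is still as drawn on the left. I write the step down as drawn: `F[C:2]F.COC[C:5](C(=O)OC)=[CH2:8]>>COC[C@@:5]1(C(=O)OC)[C:2](F)(F)[CH2:8]1`. The step drawn here, read from left to right, is an addition of a singlet carbene to an alkene (cyclopropanation).

I go through the atoms one by one. C2 is the carbene carbon. It holds two fluorine atoms and has no other bond as drawn. C8 is the methylene end of the double bond and carries two hydrogens. C5 is the other end of that double bond. It carries the ester group and a methoxymethyl group. Neither group has a bond that changes as drawn.

Now the right-hand side. C2 is bonded to C5 and to C8, and it keeps both fluorine atoms. The product holds a three-membered ring. So I count two new bonds: C2-C8 forms and C2-C5 forms. C8-C5 drops to a single bond. C5 has four carbon neighbours on the right-hand side, and the drawing gives it a defined configuration.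

That settles what the drawing can tell me. What stays open needs numbers: where the atoms stand along the way, where the transition state lies, how high it is, and how far the bonds have come there. I fix two conventions now. Unless something else is named, an energy here is an electronic energy at B3LYP-D3(BJ)/def2-SVP in the gas phase and a barrier is counted from the complex of the two partners. By bond order is meant the Wiberg bond order in the IAO basis.

I look at C2 and its distances to C8 and to C5. The point at 26% of the stretch of the path in which the bonds change has an electronic energy at B3LYP-D3(BJ)/def2-SVP in the gas phase of 2.9 kcal/mol above the complex of the two partners, with 2.19 Å for C2-C8 (bond order 0.27), 2.70 Å for C2-C5 (0.19).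

Where does the transition state lie on this stretch? The transition state is reached at 34% of the stretch of the path in which the bonds change.

How high is that saddle point? The climb comes out as a 3.1 kcal/mol barrier at B3LYP-D3(BJ)/def2-SVP in the gas phase, in electronic energy, above the complex of the two partners, and as an 8.9 kcal/mol barrier at ωB97M-V/def2-TZVP//B3LYP-D3(BJ)/def2-SVP in the gas phase, in electronic energy, above the complex of the two partners.

How far have the bonds come at that point? Judged by how far the bond changes have come at the transition state, 32% on average (under 40% early, over 60% late), the transition state is early; the per cent of the stretch says where it lies on the way, which is another measure.

I note one more fact and move on. The path has a single stage.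

I look at C2-C8 and C2-C5 once more. The point at 98% of the stretch of the path in which the bonds change has an electronic energy at B3LYP-D3(BJ)/def2-SVP in the gas phase of 37.4 kcal/mol below the complex of the two partners, with 1.46 Å for C2-C8 (bond order 1.01), 1.73 Å for C2-C5 (0.77). At 98% of that stretch the path is not yet at its end: the energy there lies 13.1 kcal/mol above the minimum at the product end of the path. The calculation gives a reaction energy of -50.5 kcal/mol at B3LYP-D3(BJ)/def2-SVP in the gas phase, in electronic energy, between the minima at the two ends of the path.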